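In `Fc1ccc([C:9]#[N+:3][CH2-:4])cc1.C[Se][CH:7]=[CH2:8]>>C[Se][C@H:7]1[CH2:4][N:3]=[C:9](c2ccc(F)cc2)[CH2:8]1`, the bonds to be made are C9-C8 and C4-C7, and the drawing shows none that is lost outright. C9 carries the para-fluorophenyl group and is triply bonded to N3, which bears a formal positive charge. N3 is joined to C4, a methylene end with a formal negative charge. In the other molecule, C7 carries the methylselanyl group and is doubly bonded to the terminal C8. C8-C7 drops to a single bond, and C9-N3 drops to a double bond. The new bonds close a five-membered ring of C7, C4, N3, C9 and C8, and the selenium group stays on C7. The step drawn here, read from left to right, is a 1,3-dipolar cycloaddition of a nitrile ylide to an alkene.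

The saddle point of this step and the minima on both sides were optimised at B3LYP-D3(BJ)/def2-SVP, and each further level below is a single point on those geometries. How high does the saddle point lie above the separated molecules, what energy lies between the two sides of the step, and how far do these numbers differ from one level to the next? Energies are given in electronic energy at B3LYP-D3(BJ)/def2-SVP in the gas phase and a barrier is counted from the separated molecules, unless something else is named. The starting value is a barrier of 4.4 kcal/mol in electronic energy above the separated molecules at B3LYP-D3(BJ)/def2-SVP in the gas phase. For the whole step, the calculation arrives at a reaction energy that comes to -72.8 kcal/mol in electronic energy between the separate, relaxed molecules of the two sides at B3LYP-D3(BJ)/def2-SVP in the gas phase.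

The next single point keeps the functional of the optimisation and changes the basis set. The saddle point now carries a barrier of 2.6 kcal/mol in electronic energy above the separated molecules at B3LYP-D3(BJ)/6-31G(d)//B3LYP-D3(BJ)/def2-SVP in the gas phase. The whole step comes with a reaction energy that comes to -76.7 kcal/mol in electronic energy between the separate, relaxed molecules of the two sides at B3LYP-D3(BJ)/6-31G(d)//B3LYP-D3(BJ)/def2-SVP in the gas phase. Going from B3LYP-D3(BJ)/def2-SVP to B3LYP-D3(BJ)/6-31G(d)//B3LYP-D3(BJ)/def2-SVP, in electronic energy in the gas phase, lowers the barrier, counted from the separated molecules, by 1.8 kcal/mol.

The following level pairs that same basis set with another functional. Here the saddle point carries a barrier of 4.8 kcal/mol in electronic energy above the separated molecules at M06-2X/6-31G(d)//B3LYP-D3(BJ)/def2-SVP in the gas phase. The whole step comes with a reaction energy that comes to -82.4 kcal/mol in electronic energy between the separate, relaxed molecules of the two sides at M06-2X/6-31G(d)//B3LYP-D3(BJ)/def2-SVP in the gas phase. Going from B3LYP-D3(BJ)/def2-SVP to M06-2X/6-31G(d)//B3LYP-D3(BJ)/def2-SVP, in electronic energy in the gas phase, moves the barrier, counted from the separated molecules, by 0.4 kcal/mol: the two values count as about the same.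

That second functional then receives a different basis set. The calculation now has a barrier of 7.8 kcal/mol in electronic energy above the separated molecules at M06-2X/def2-TZVP//B3LYP-D3(BJ)/def2-SVP in the gas phase. For the whole step there is a reaction energy that comes to -74.6 kcal/mol in electronic energy between the separate, relaxed molecules of the two sides at M06-2X/def2-TZVP//B3LYP-D3(BJ)/def2-SVP in the gas phase. Going from B3LYP-D3(BJ)/def2-SVP to M06-2X/def2-TZVP//B3LYP-D3(BJ)/def2-SVP, in electronic energy in the gas phase, raises the barrier, counted from the separated molecules, by 3.4 kcal/mol.

The last level combines this basis set with a third functional. The saddle point stands at a barrier of 4.9 kcal/mol in electronic energy above the separated molecules at PBE0-D3(BJ)/def2-TZVP//B3LYP-D3(BJ)/def2-SVP in the gas phase. The whole step comes with a reaction energy that comes to -78.9 kcal/mol in electronic energy between the separate, relaxed molecules of the two sides at PBE0-D3(BJ)/def2-TZVP//B3LYP-D3(BJ)/def2-SVP in the gas phase. Going from B3LYP-D3(BJ)/def2-SVP to PBE0-D3(BJ)/def2-TZVP//B3LYP-D3(BJ)/def2-SVP, in electronic energy in the gas phase, moves the barrier, counted from the separated molecules, by 0.5 kcal/mol: the two values count as about the same.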